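`C/[N:3]=[CH:8]/[O:7][C:1](=O)C1CC1>>C[N:3]([CH:8]=[O:7])[C:1](=O)C1CC1`

`C/[N:3]=[CH:8]/[O:7][CH:1]=O>>C[N:3]([CH:8]=[O:7])[CH:1]=O`

One class holds both reactions shown: taken from left to right as drawn, either one is a Mumm rearrangement.

A single change separates the two structures: the cyclopropyl member has a cyclopropyl ring on C1, and the hydrogen member has a hydrogen atom there. The left-hand side of each reaction is an open chain in which a methyl-bearing N3 is double-bonded to C8, C8 is bonded to O7, and O7 is bonded to the carbonyl carbon C1. On the right-hand side, N3 carries the methyl group, C8 and C1, and C8 is a formyl carbon. In both members the N3-C1 bond is new, and the O7-C1 bond is gone. C8-O7 rises to a double bond, and C8-N3 drops to a single bond. The changed group sits directly on C1 on both sides, and C1 is one of the atoms whose bonds change.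

Lower means more negative or less positive, and a lower member is named only where the two differ by more than 1.0 kcal/mol; either member's reaction energy is a difference between the reactant and the product, each at its lowest located minimum: right-hand side less left-hand side; the structures of reactants and products were optimised once, at B3LYP-D3(BJ)/def2-SVP, and their harmonic frequencies come from that level too; only the kind of energy changes; level and medium stay B3LYP-D3(BJ)/def2-SVP and the gas phase; free energy is meant at 298.15 K, with each molecule as an ideal gas at 1 atm.

In electronic energy the reaction energy of the cyclopropyl member is -22.0 kcal/mol and that of the hydrogen member -23.0 kcal/mol; the two differ by 1.0 kcal/mol: too close to call.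

The cyclopropyl member's reaction energy in free energy amounts to -20.4 kcal/mol, the hydrogen member's to -22.0 kcal/mol: the hydrogen member is lower in reaction energy by 1.6 kcal/mol.

On paper, the hydrogen member's reaction forwards and the cyclopropyl member's backwards add up to an exchange, whose energy is the hydrogen member's reaction energy less the cyclopropyl member's.

From electronic energy to free energy, +1.6 kcal/mol is the shift of the cyclopropyl member's reaction energy and +1.0 kcal/mol that of the hydrogen member's; the difference reads -1.0 kcal/mol in electronic energy and -1.6 kcal/mol in free energy and so changes by 0.6 kcal/mol.

Within the class (136 counted pairs from 109 reactions), a pair's difference changes by a median of 0.6 kcal/mol, against 1.6 kcal/mol for a reaction energy alone, both as sizes; in eight pairs out of ten the change is 1.0 kcal/mol or less; of 96 pairs with a lower member in electronic energy, that member is still the lower in free energy in 91, the other one in none, and the call is too close in 5; the pairs counted for the class include this pair.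

In the case of one more pair from this class, no correction is applied: the difference in electronic energy is taken over in free energy, and eight times out of ten that misses by 1.0 kcal/mol or less; in 91 of the 96 ranked pairs the lower member stays the same; a difference changes by 0.6 kcal/mol in the median, a reaction energy on its own shifts by 1.6 kcal/mol: at least twice as much; the accuracy of the harmonic treatment is not what these counts test.

This pair: a change of 0.6 kcal/mol in the difference, within the 1.0 kcal/mol that covers eight pairs in ten; and a ranking is possible in free energy (the hydrogen member lower) but not in electronic energy.

How often such an estimate holds was counted on some computed cases of the class; for further cases it may hold less often.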